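In `[O:6]=[CH2:1].C#[C:7][O:4]C(C)=O>>C#[C:7][O:6][CH2:1][O:4]C(C)=O`, C1 carries two hydrogens and a double bond to O6, while C7 carries a triple bond to a terminal carbon and a single bond to O4, and O4 in turn carries an acetyl group. Two carbon-oxygen bonds form, a carbon-oxygen bond breaks and a carbon-oxygen double bond becomes a single bond: this step and the other members of its class, steps that start from two molecules, taken from a public data set and computed anew, share this pattern of bonds. For the class it counts which bonds change and which of them share an atom, nothing else in the molecules; no member has more than 10 non-hydrogen atoms. One molecule is formaldehyde, `[CH2:1]=[O:6]`, with two non-hydrogen atoms: O6 has C1 as its only neighbour, and hydrogen is the only substituent on C1. The other is ethynyl acetate, `C#[C:7][O:4]C(C)=O`, with six non-hydrogen atoms. It is an ester whose single-bonded oxygen, O4, sits directly on the alkyne carbon C7. C7 bears no hydrogen, and the carbon at the far end of the triple bond bears one. On the other side of O4 stands the carbonyl carbon of the acetyl group, which also bears a methyl group. Neither molecule carries a formal charge. The O4-C7 bond breaks, and C1-O4 forms as a new bond. O6-C7 forms as the other new bond, and C1-O6 drops to a single bond. At the saddle point, the reacting atoms C1, O4, C7 and O6 form a ring of four atoms. The product, `C#[C:7][O:6][CH2:1][O:4]C(C)=O`, has a methylene carbon, C1, bearing two oxygens: O4 with its acetyl group and O6 with the ethynyl group, now joined through C7. Both barriers are electronic energies in the gas phase, counted from the separated molecules, on geometries from B3LYP-D3(BJ)/def2-SVP. -4.1 kcal/mol: by so much this step's barrier moves from B3LYP/def2-SVP, 59.9 kcal/mol, to B3LYP-D3(BJ)/def2-SVP, 55.8 kcal/mol. Its class, 102 steps computed alike, has a median of -4.5 kcal/mol for that change, with eight of ten from -6.0 kcal/mol to -3.7 kcal/mol: this step lies inside that span. Take the barrier at B3LYP/def2-SVP of a next step computed alike and add the median of its class; the barrier at B3LYP-D3(BJ)/def2-SVP should lie within 1.5 kcal/mol of that: of the steps counted, eight of ten or more bear that out. Taken as it is, this step's barrier at B3LYP/def2-SVP misses the one at B3LYP-D3(BJ)/def2-SVP by 4.1 kcal/mol; adding the median gives 55.4 kcal/mol and leaves 0.4 kcal/mol: within the allowance. This step belongs to the 102 steps counted.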